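`C=[CH:9][C:3](=[O:7])/[C:6](N)=[C:1](/N)O`

What has to be known about this rearrangement, and what is only drawn? Start with the ring of atoms in which the bonds change. It has four members: C9, C3, C6 and C1. In the reactant `C=[CH:9][C:3](=[O:7])/[C:6](N)=[C:1](/N)O` the vinyl carbon C9 is bonded to the carbonyl carbon C3, C3 is bonded to C6, and C6 is double-bonded to C1, which carries an amino group and a hydroxyl group. C1 and C9 are the two ends of this chain and have no bond to each other. In the product `C=[CH:9][C@@:1](N)(O)[C:6](N)=[C:3]=[O:7]` the vinyl group stands on C1, and C3 is left with two neighbours, C6 and O7.

The drawn structures therefore fix the list of changes. C1-C9 forms. C3-C9 breaks. C3-C6 rises to a double bond, and C1-C6 drops to a single bond. C1 ends with four single bonds, to C9, to C6, to nitrogen and to oxygen. O7 stays on C3 and is drawn with a double bond on both sides of the arrow.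

That much is bookkeeping. Three things remain open. Where do C9, C1 and C3 stand at the two ends of the stretch in which the bonds change, and what is the energy there? Where in that stretch does the transition state lie? How high is the barrier?

Two conventions are needed to read any answer. On the measure of bonding, the bond orders are of Wiberg's kind, in the IAO basis. On the energies, energies are given in electronic energy at B3LYP-D3(BJ)/def2-SVP in the gas phase, unless something else is named, and a barrier is counted from the minimum at the reactant end of the path.

Now to the reactant end of the stretch. The thing to look at is the vinyl carbon C9 and its two distances, the one to the carbon it still holds and the one to the carbon it is going to. The calculation gives that at 4% of the stretch of the path in which the bonds change the electronic energy at B3LYP-D3(BJ)/def2-SVP in the gas phase is 46.8 kcal/mol above the minimum at the reactant end of the path, with C1-C9 at 2.41 Å (bond order 0.04), C3-C9 at 1.57 Å (0.90).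

The next question is the position of the saddle point. According to the calculation, the transition state comes at 51% of the stretch of the path in which the bonds change. For each of the two bonds to C9 the calculation also marks a midpoint of its own. C3-C9 reaches half of its change at 49% of that stretch. C1-C9 reaches half of its change at 51% of that stretch. As to the shape of the whole course, the path runs in one stage.

Then the product end. The same two distances from C9 are the ones to inspect again, now with the vinyl group on the side of C1. The calculation finds that at 95% of the stretch of the path in which the bonds change the electronic energy at B3LYP-D3(BJ)/def2-SVP in the gas phase is 47.1 kcal/mol above the minimum at the reactant end of the path, with C1-C9 at 1.59 Å (bond order 0.91), C3-C9 at 2.28 Å (0.07).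

What remains is the height of the saddle point itself. For the path just followed the calculation gives a barrier of 68.5 kcal/mol in electronic energy above the minimum at the reactant end of the path at B3LYP-D3(BJ)/def2-SVP in the gas phase. A sceptic asks for a second opinion on the same geometries, and that second calculation gives a barrier of 69.0 kcal/mol in electronic energy above the minimum at the reactant end of the path at ωB97M-V/def2-TZVP//B3LYP-D3(BJ)/def2-SVP in the gas phase.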